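Problem: for the addition of water to an enone with a shift of its aminomethyl group, `C=[C:9]([C:5](C)=[O:8])[CH2:7]N.[OH2:3]>>C=[C:9]([OH:3])[C:5](C)([OH:8])[CH2:7]N`, what are the barrier and the reaction energy? The convention of the answer comes next: what follows is electronic energy at B3LYP-D3/TZVP in the gas phase wherever nothing else is named, with each barrier counted from the separate reactants, each as the data set optimised it on its own. The energies are the RGD1 data set's own, at B3LYP-D3/TZVP; the set assigned the saddle point to this reaction with a trained classifier and reports no path followed from it at a DFT level; bond orders and charges are ours, at B3LYP-D3(BJ)/def2-SVP on the data set's geometries.

Solution. Begin with what is drawn. The reactant `C=[C:9]([C:5](C)=[O:8])[CH2:7]N` has C9 as the inner carbon of a terminal double bond. C9 carries two groups: the acetyl group, whose carbonyl carbon is C5 and whose oxygen is O8, and the aminomethyl group, whose carbon is C7. The second reactant is water, `[OH2:3]`. In the product `C=[C:9]([OH:3])[C:5](C)([OH:8])[CH2:7]N` the carbon C9 keeps its double bond and bears a hydroxyl group through O3. C5 is a tertiary alcohol carbon that holds the methyl group, the hydroxyl group of O8 and the former H3, and the aminomethyl group.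

Setting the two drawings side by side gives the list of changes. C5-C7 forms, C9-O3 forms and O8-H3 forms. C7-C9 breaks and O3-H3 breaks. C5-O8 drops to a single bond. The reacting atoms C9, O3, H3, O8, C5 and C7 make up a ring of six atoms at the saddle point, and the product side is one molecule.

How high is the barrier? The forecaster reasoned that changing five bonds in one transition state with a single water molecule should be very demanding. It reasoned that C7 would have to bridge C5 and C9 while C9 would also be receiving O3. The forecaster judged gas-phase water to be a poor nucleophile and a poor proton donor, so it expected a barrier well above that of a simple hydration. The calculation gives a barrier of 70.5 kcal/mol in electronic energy at B3LYP-D3/TZVP in the gas phase (above the separate reactants, each as the data set optimised it on its own). On the barrier: the blind forecast of 60.0 kcal/mol for the barrier in electronic energy at B3LYP-D3/TZVP in the gas phase (above the separate reactants, each as the data set optimised it on its own) lies 10.5 kcal/mol under the calculated value.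

What do the two sides come to against each other? The calculation gives a reaction energy in electronic energy at B3LYP-D3/TZVP in the gas phase (between the molecules of the two sides, each as the data set optimised it on its own) that comes to -1.4 kcal/mol. For the back reaction it gives a 71.9 kcal/mol reverse barrier in electronic energy at B3LYP-D3/TZVP in the gas phase (above the product as the data set optimised it on its own).

What does the saddle point look like? The forecaster expected the breaking carbon-carbon bond to be stretched well past its normal length. It thought the forming carbon-oxygen bond would still be long, since it pictured the oxygen attack as advanced but incomplete. The calculated geometry has C5-C7 at 1.78 Å and C9-O3 at 2.19 Å and O8-H3 at 1.56 Å and C7-C9 at 2.35 Å and O3-H3 at 1.03 Å at the transition state. On the bond from C9 to the water oxygen: the forecast of 1.95 Å for C9-O3 is 0.24 Å shorter than the calculated value. On the bond that the migrating carbon gives up: the forecast of 2.10 Å for C7-C9 is 0.25 Å shorter than the calculated value.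

How far has each bond changed at the saddle point? A word on the measures: bond orders are Wiberg bond orders in the IAO basis and charges are IAO charges, at B3LYP-D3(BJ)/def2-SVP on the data set's geometries. For the migrating carbon, C7-C9 has made 83% of its change in bond order at the transition state, and C5-C7 has made 62% of its change in bond order. For the water oxygen and its hydrogen, C9-O3 has made 22% of its change in bond order, and O3-H3 has made 24% of its change in bond order. At the carbonyl oxygen, O8-H3 has made 24% of its change in bond order, and the calculation gives a bond order of 1.19 for C5-O8. On the two bonds at C9: C7-C9 is further along than C9-O3 at the transition state. Over the whole set, on average the several forming and breaking bonds stand at 43% of their change in bond order at the transition state, and the transition state is central.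

Answer: a barrier of 70.5 kcal/mol in electronic energy at B3LYP-D3/TZVP in the gas phase (above the separate reactants, each as the data set optimised it on its own); a reaction energy of -1.4 kcal/mol in electronic energy at B3LYP-D3/TZVP in the gas phase (between the molecules of the two sides, each as the data set optimised it on its own).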